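`c1ccc([N+:9](=[CH2:8])[O-:6])cc1.Fc1ccc([C:5]#[CH:2])cc1`

The question is what exchanging the 4-fluorophenyl group on C5 for a dimethoxyboryl group does to the addition of a nitrone across a terminal alkyne.

The two reactions are drawn as `c1ccc([N+:9](=[CH2:8])[O-:6])cc1.Fc1ccc([C:5]#[CH:2])cc1>>Fc1ccc([C:5]2=[CH:2][CH2:8][N:9](c3ccccc3)[O:6]2)cc1` and `c1ccc([N+:9](=[CH2:8])[O-:6])cc1.COB(OC)[C:5]#[CH:2]>>COB(OC)[C:5]1=[CH:2][CH2:8][N:9](c2ccccc2)[O:6]1`. Both start from the same nitrone `[CH2:8]=[N+:9]([O-:6])c1ccccc1`: C8 is its methylene end, N9 carries the phenyl ring, and O6 is bonded to N9. On the alkyne, C2 is the terminal carbon with its hydrogen, and C5 carries the group that varies, the 4-fluorophenyl group in `[CH:2]#[C:5]c1ccc(F)cc1` and the dimethoxyboryl group in `[CH:2]#[C:5]B(OC)OC`. Two bonds form, C8-C2 and O6-C5, and the five-membered ring closes through C2, C5, O6, N9 and C8. The changed group sits on C5, an atom that gains a bond.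

From these structures the forecaster reasoned that the 4-fluorophenyl group would be an ordinary conjugating aryl substituent and would leave the triple bond without strong polarization. The forecaster judged the dimethoxyboryl group a net acceptor toward the alkyne even with its two alkoxy oxygens. It reasoned that the vacant boron orbital would pull the empty orbital of the triple bond down and polarize C2 toward the nitrone carbon. It expected O6 to interact with that vacant orbital during its approach to C5. The forecaster expected both effects to give the boryl alkyne the lower barrier, and it guessed a size for the gap.

Unless something else is named, an energy here is an electronic energy at ωB97M-V/def2-TZVP on geometries from B3LYP-D3(BJ)/def2-SVP in the gas phase and a barrier is counted from the separated molecules. On the order of the two members, the blind forecast that the dimethoxyboryl member would have the lower barrier holds: the barrier in electronic energy above the separated molecules at ωB97M-V/def2-TZVP//B3LYP-D3(BJ)/def2-SVP in the gas phase for the dimethoxyboryl member, 5.1 kcal/mol, is lower than that for the 4-fluorophenyl member, 9.1 kcal/mol. The size of the difference comes next. The blind forecast of 4.0 kcal/mol for the gap by which the dimethoxyboryl member would lie below the other, both barriers taken in electronic energy above the separated molecules at ωB97M-V/def2-TZVP//B3LYP-D3(BJ)/def2-SVP in the gas phase, came out exactly right, which counts as a hit. In the calculation, the barrier in electronic energy above the separated molecules at ωB97M-V/def2-TZVP//B3LYP-D3(BJ)/def2-SVP in the gas phase of the 4-fluorophenyl member lies 4.0 kcal/mol above that of the dimethoxyboryl member.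

Now the transition states. Each member's transition state has its reacting atoms in a ring of five atoms. Charges are IAO charges and bond orders are Wiberg bond orders in the IAO basis, at B3LYP-D3(BJ)/def2-SVP. As to the position on the path, the transition state is early in both members. The two members are about the same in the mean share of their change in bond order that the two forming bonds have made and the charge on C8, all at the transition state.

The bond at the changed atom, O6-C5, is the one to ask about, then C8-C2. Of these two bonds, C8-C2 is further along than O6-C5 at the transition state of the dimethoxyboryl member. How evenly do the two bonds change? The synchronicity at the transition state of the dimethoxyboryl member, 0.64, is smaller than that at the transition state of the 4-fluorophenyl member, 0.79.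

The reacting atoms can be taken one at a time. At the carbon that carries the changed group, the charge on C5 at the transition state of the 4-fluorophenyl member, 0.01 e, is more positive than that at the transition state of the dimethoxyboryl member, -0.11 e. On the terminal alkyne carbon, the charge on C2 at the transition state of the dimethoxyboryl member, -0.21 e, is more positive than that at the transition state of the 4-fluorophenyl member, -0.25 e. On the nitrone side, the charge on O6 at the transition state of the dimethoxyboryl member, -0.43 e, is more positive than that at the transition state of the 4-fluorophenyl member, -0.46 e.

The step ends in the ring products, and the reaction energy in electronic energy between the separate, relaxed molecules of the two sides at ωB97M-V/def2-TZVP//B3LYP-D3(BJ)/def2-SVP in the gas phase for the 4-fluorophenyl member, -54.3 kcal/mol, is lower than that for the dimethoxyboryl member, -48.8 kcal/mol. A last comparison concerns the barriers again: the barrier in electronic energy above the separated molecules at B3LYP-D3(BJ)/def2-SVP in the gas phase for the 4-fluorophenyl member, 3.8 kcal/mol, is higher than that for the dimethoxyboryl member, -1.8 kcal/mol.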